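The bonds to be made and broken are read from the drawing: `C[Si](C)(C)O[C@H:6]1[C:5](C)=[C:3](C)[C:4]1=O>>C[Si](C)(C)O/[CH:6]=[C:5](/C)[C:3](C)=[C:4]=O`. The step drawn here, read from left to right, is an electrocyclic ring opening of a cyclobutenone to a vinylketene.

The bond that breaks is C4-C6, the ring bond between the carbonyl carbon C4 and the oxygen-bearing carbon C6, and no bond forms between two atoms that are unbonded in the reactant. One molecule stands on each side of the arrow, with the same atoms in each. The molecule on the left is a four-membered carbon ring, with C4, C3, C5 and C6 in sequence around it and its one ring double bond between C3 and C5. The molecule on the right is an open chain, running from the silyl ether oxygen through C6, C5, C3 and C4 to the carbonyl oxygen. C3-C5 drops to a single bond. C5-C6 rises to a double bond. C4-C3 also rises to a double bond, which makes C4 the central carbon of a ketene unit, doubly bonded to C3 and to its oxygen.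

C6 carries the trimethylsilyloxy group and one hydrogen, and it is drawn as a defined stereocentre in the reactant. That stereocentre is lost on the product side, where the C5-C6 double bond is drawn with the silyl ether oxygen cis to C3. A methyl group sits on C3 and another on C5.

Each reaction energy is the difference between the reactant and the product, each at its lowest located minimum: what the product side has, less what the reactant side has; the geometries, the harmonic frequencies and the energies all come from one level, B3LYP-D3(BJ)/def2-SVP in the gas phase; in this class one molecule becomes another. In electronic energy the reaction energy is 1.2 kcal/mol, with zero-point energy 0.8 kcal/mol: this step's correction comes to -0.4 kcal/mol. The correction is a change in zero-point energy, the energy that every vibration keeps even at absolute zero: as many molecules leave as entered, and what changes is how stiff the vibrations are. Class aside, over 14,077 computed steps in which one molecule becomes another, none larger than 26 non-hydrogen atoms, the middle one of the corrections is 0.0 kcal/mol; four in five stay between -0.9 kcal/mol and +1.8 kcal/mol; a step of an unknown class can go by its electronic reaction energy alone, give or take 1.8 kcal/mol. For the 919 steps counted in this class alone the correction has a median of -1.0 kcal/mol and spans -1.3 kcal/mol to -0.6 kcal/mol in four cases of five; this step lies over that range. To estimate the reaction energy with zero-point energy of a further step of this class, take 1.0 kcal/mol off its electronic reaction energy and allow 0.4 kcal/mol, as far as that range reaches from the median; what the margin covers is the correction's spread, not the error of a reaction energy. Here the rule by the count of molecules leaves 1.2 kcal/mol as it stands, and the calculation gives 0.8 kcal/mol: a gap of 0.4 kcal/mol, inside that rule's margin of 1.8 kcal/mol. The class's rule, worked likewise: 1.2 kcal/mol less 1.0 kcal/mol gives 0.2 kcal/mol, 0.6 kcal/mol from the computed 0.8 kcal/mol, outside the class's margin of 0.4 kcal/mol; the nearer estimate is the coarser one.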